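Faced with `n12ccc(nc1ncc2-c1ncn[c:7]([Cl:6])c1)C(F)(F)F.C[S-:4]>>c12ncc(-c3ncn[c:7]([S:4]C)c3)n2ccc(C(F)(F)F)n1.[Cl-:6]`, the forecaster thought that the chlorine-bearing carbon C7 should be strongly activated by the two nitrogens of its ring. The drawing shows an attack of an anion at a halogen-bearing aromatic carbon. The substrate carries chlorine on C7 of a six-membered ring that holds two nitrogens, and that ring is joined to a fused bicycle bearing a trifluoromethyl group. Two bonds change: C7-S4 forms and C7-Cl6 breaks.

The forecaster reasoned that both nitrogens could carry the negative charge that would build up on addition. The electron-poor fused substituent was expected to draw further density from the ring and, mistakenly, to spread that charge over a large system; it sits meta to C7, where it cannot take up the charge by conjugation. Sulfur was thought to be a soft and polarizable nucleophile. The forecaster concluded that addition should be easy and should still have a barrier. Chloride was thought to be a good leaving group, and any addition intermediate would be shallow at best. The forecaster expected one addition-like transition state, with loss of chloride costing little further. Because the overall substitution should be favorable and the ring so activated, the transition state should come somewhat early with respect to chloride departure. The forecaster expected C7-S4 to be clearly longer there than in the product, and C7-Cl6 should be stretched only moderately. Charge would flow into the ring rather than onto chlorine.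

Both geometries and energies are those of OrbMol v2, which is a neural network potential. Counting starts at the two partners' complex, with gas-phase electronic energy, where nothing else is named. The step as drawn carries a -32.9 kcal/mol reaction energy between the two end minima, where the products lie together as one complex. For the height of the saddle point, the calculation arrives at a barrier that comes to 7.8 kcal/mol. The blind guess of 8.0 kcal/mol for the barrier ended up 0.2 kcal/mol too high. The path began from one initial conformer.

Attention now shifts from energies to the structure of the saddle point. For the bonds, GFN2-xTB gave charges and Wiberg bond orders. The computed structure has C7-S4 with a bond order of 0.20 at the transition state, beside C7-Cl6 with a bond order of 0.96. For the new bond, the product shows C7-S4 at 1.75 Å at the path's product end, and the saddle point shows C7-S4 measuring 2.69 Å at the transition state. The forecast of 2.25 Å for C7-S4 came out 0.44 Å too short. For the bond to chlorine, the reactant shows C7-Cl6 measuring 1.73 Å at the reactant end of the path, and the saddle point shows C7-Cl6 measuring 1.75 Å in the transition state. The forecast of 1.90 Å for C7-Cl6 ended up 0.15 Å too long. The potential mimics ωB97M-V in def2-TZVPD. One shift fitted to DFT on like steps lowered the energy of the saddle point by three tenths of a kcal/mol.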